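The question is how high the barrier of the step `COC(=O)[C:3]#[N+:9][N-:2]C.CS[C:6]#[C:5]C>>COC(=O)[c:3]1[n:9][n:2](C)[c:6](SC)[c:5]1C` stands and what its transition state looks like.

The forecaster could see the two structures, the bonds that change, the level, the medium and what was asked; it could see no number of the calculation. As drawn, from left to right, this step is a 1,3-dipolar cycloaddition of a nitrile imine to an alkyne. Partner A is `C[N-:2][N+:9]#[C:3]C(=O)OC`, which bears N2, C3 and N9, and partner B is `C[C:5]#[C:6]SC`, which bears C5 and C6.

In partner A, N9 stands between C3 and N2. C3 is drawn triply bonded to N9, N9 carries the positive formal charge and N2 the negative one. C3 carries the ester group and N2 carries a methyl group. In partner B, C5 and C6 are the two ends of the triple bond. C6 carries the methylthio group and C5 carries a methyl group. C3-C5 and N2-C6 are the two bonds that form in this step, and they close a five-membered ring of C3, N9, N2, C6 and C5. Each group stays where it was: the ester group on C3, the methyl group on N2, the methylthio group on C6 and the methyl group on C5.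

From these structures the forecaster reasoned that the ester group would make partner A electron-poor. It reasoned that C3 should then be the electrophilic end of partner A. The forecaster reasoned that the filled orbital of partner A would matter less. It reasoned that the sulfur lone pair would push electron density onto C5. The forecaster concluded that C5 should be the nucleophilic end of partner B. The forecaster expected C3-C5 to be clearly shorter than N2-C6 at the transition state. It expected N2-C6 to stay long because C6 would be the less nucleophilic carbon and N2 a nitrogen that would also have to lose its negative charge. The forecaster judged that an electron-poor partner A and an electron-rich partner B should have a small frontier-orbital gap. It argued that such a gap should keep the barrier down. The forecaster reasoned that forming the ring would supply a strong driving force. It concluded that the transition state should be early and that both forming bonds should still be long there. The forecaster guessed a figure for the barrier and one for each forming distance.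

Frontier orbitals come next. In the calculation, partner A has the HOMO of partner A at -6.5 eV at B3LYP-D3(BJ)/def2-SVP and the LUMO of partner A at -1.3 eV at B3LYP-D3(BJ)/def2-SVP. Partner B has the HOMO of partner B at -5.8 eV at B3LYP-D3(BJ)/def2-SVP and the LUMO of partner B at 0.2 eV at B3LYP-D3(BJ)/def2-SVP. Across the two partners, the gap from the HOMO of partner A to the LUMO of partner B at B3LYP-D3(BJ)/def2-SVP, 6.7 eV, is larger than the gap from the HOMO of partner B to the LUMO of partner A at B3LYP-D3(BJ)/def2-SVP, 4.5 eV.

For the energies, unless something else is named, an energy here is an electronic energy at ωB97M-V/def2-TZVP on geometries from B3LYP-D3(BJ)/def2-SVP in the gas phase and a barrier is counted from the separated molecules. The path has a single stage. Across the whole step the calculation arrives at a reaction energy of -114.9 kcal/mol between the separate, relaxed molecules of the two sides, in electronic energy at ωB97M-V/def2-TZVP//B3LYP-D3(BJ)/def2-SVP in the gas phase. The climb to the transition state comes out as a barrier of 8.2 kcal/mol above the separated molecules, in electronic energy at ωB97M-V/def2-TZVP//B3LYP-D3(BJ)/def2-SVP in the gas phase. The blind forecast of 11.0 kcal/mol for the barrier in electronic energy above the separated molecules at ωB97M-V/def2-TZVP//B3LYP-D3(BJ)/def2-SVP in the gas phase proved 2.8 kcal/mol too high.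

Now the geometry of that saddle point. The optimised structure has a C3-C5 distance of 2.29 Å at the transition state. The forecast of 2.20 Å for C3-C5 proved 0.09 Å too short, which counts as a hit. The second forming bond appears as an N2-C6 distance of 2.48 Å. The forecast of 2.55 Å for N2-C6 proved 0.07 Å too long, which counts as a hit. For comparison, the path ends with a C3-C5 distance of 1.42 Å at the product end of the path and an N2-C6 distance of 1.38 Å.

Charges are IAO charges and bond orders are Wiberg bond orders in the IAO basis, at B3LYP-D3(BJ)/def2-SVP. Between the partners, partner A has given up 0.03 e of charge at the transition state, and partner B has taken up 0.03 e of charge at the transition state. Of the bonds already present in the partners, the saddle point has N9-N2 with a bond order of 1.55 at the transition state, C3-N9 with a bond order of 1.97 and C5-C6 with a bond order of 2.49. The new bonds appear as C3-C5 with a bond order of 0.24 and N2-C6 with a bond order of 0.16. How far have they come? C3-C5 has covered 18% of the way to its product bond order, and N2-C6 has covered 13% of the way to its product bond order. On average the two forming bonds stand at 16% of their change in bond order. At the transition state, C3-C5 and N2-C6 are about equally far along. The blind forecast that the transition state would be early holds: the transition state is early.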